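How high is the barrier of `N/[C:9](O)=[C:5](\N)[CH:3]=O>>N[C@@H:9](O)[C:5](N)=[C:3]=O`, and what can I allow for on a next step of its kind?

C9-H3 has to be made and C3-H3 has to be broken. The steps classed with this one are steps that start from one molecule, taken from a public data set and computed anew; they share one pattern of bonds with it: a carbon-hydrogen bond forms, a carbon-hydrogen bond breaks, a carbon-carbon single bond becomes a double bond and a carbon-carbon double bond becomes a single bond. Of a structure only the changing bonds, and which of them have an atom in common, decide on membership; 8 non-hydrogen atoms is the largest member's size.

Start with the reactant, one neutral open chain of three carbons, C9, C5 and C3, in which C9 and C5 share the double bond. C9 carries an amino group and a hydroxyl group, and C5 carries a second amino group. C3 is an aldehyde carbon, bearing H3 and a doubly bonded oxygen. H3 starts on C3 and ends on C9, two bonds away along the chain, with C5 between them. At the saddle point C9, C5, C3 and H3 form a ring of four atoms. C5-C3 rises to a double bond, and C9-C5 drops to a single bond. The product is a ketene: C5, with its amino group, is doubly bonded to C3, and C3 bears the oxygen through a second double bond. C9 is now a saturated carbon bearing the former H3, its amino and hydroxyl groups and C5, and as drawn it is a stereocentre.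

Barriers from the minimum at the reactant end of the path, in electronic energy, in the gas phase, on geometries optimised at B3LYP-D3(BJ)/def2-SVP. 59.9 kcal/mol at B3LYP-D3(BJ)/def2-SVP, 60.7 kcal/mol at ωB97M-V/def2-TZVP: this step's barrier moves by +0.8 kcal/mol between the two. In its class, 194 steps computed alike, the same change comes to +2.6 kcal/mol in the median and to between +1.6 kcal/mol and +4.5 kcal/mol in eight of ten: this step lies under the lower end of that span. For a next step of this class computed alike, add the class's median to its barrier at B3LYP-D3(BJ)/def2-SVP and allow 1.9 kcal/mol either way for the barrier at ωB97M-V/def2-TZVP: eight of ten or more of the counted steps lay inside. With nothing added this step's barriers at B3LYP-D3(BJ)/def2-SVP and at ωB97M-V/def2-TZVP lie 0.8 kcal/mol apart; once the median is added the distance is 1.8 kcal/mol (the sum: 62.5 kcal/mol): within the allowance; on this step the median added makes the miss larger, not smaller; the allowance is the greater distance from the median to an end of the span, so a step past the end nearer the median may still lie within it. This step belongs to the 194 steps counted.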